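Read as drawn, `C[C@H:8]([CH:7]=O)[CH2:2][OH:9]>>C[CH:8]=[CH2:2].O=[CH:7][OH:9]` places a methyl group, one hydrogen, the formyl carbon C7 and the methylene carbon C2 on C8, and the hydroxyl oxygen O9 on C2. This step is classed by the bonds that change in it: a carbon-oxygen bond forms, a carbon-carbon bond breaks, a carbon-oxygen bond breaks and a carbon-carbon single bond becomes a double bond; the other members are steps that start from one molecule, taken from two public data sets and computed anew, that share this pattern. For the class it counts which bonds change and which of them share an atom, nothing else in the molecule; no member has more than 10 non-hydrogen atoms.

The reactant is a single open-chain molecule, an aldehyde and a primary alcohol at once, with C8 as its one stereocentre. C7 carries the aldehyde oxygen and one hydrogen, C2 carries two hydrogens, and O9 carries one hydrogen. C7 and O9 stand three bonds apart in the reactant, linked through C8 and C2. Both C8-C7 and C2-O9 break, which takes the formyl carbon and the hydroxyl oxygen off the chain. O9-C7 is the new bond between those two atoms. At the saddle point the reacting atoms C7, C8, C2 and O9 form a ring of four atoms. One molecule gives two. The first is propene, in which C8-C2 rises to a double bond, with C2 as a methylene end and C8, bearing the methyl group and one hydrogen, a stereocentre no longer. The second is formic acid, in which C7 bears O9 as a hydroxyl group beside its doubly bonded oxygen.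

Gas phase, electronic energies, barriers from the minimum at the reactant end of the path; the geometries come from B3LYP-D3(BJ)/def2-SVP. From B3LYP-D3(BJ)/def2-SVP to ωB97M-V/def2-TZVP this step's barrier goes from 59.5 kcal/mol to 62.4 kcal/mol: by +2.9 kcal/mol. The 343 steps of its class computed alike show +3.6 kcal/mol in the median for that change, eight of ten between +0.9 kcal/mol and +6.6 kcal/mol: this step lies inside that span. For a next step computed alike expect the barrier at ωB97M-V/def2-TZVP within 3.0 kcal/mol of its barrier at B3LYP-D3(BJ)/def2-SVP plus the class's median: the sum lay that near in eight of ten or more of the steps counted. Taken as it is, this step's barrier at B3LYP-D3(BJ)/def2-SVP misses the one at ωB97M-V/def2-TZVP by 2.9 kcal/mol; with the median added it reads 63.1 kcal/mol and misses by 0.7 kcal/mol: within the allowance. This step is itself among the 343 steps counted.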